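The bonds to be made and broken can be read off the labels in `C[C:6](=[O:7])[N-:4][N+:2]#[C:9]c1ccc([N+](=O)[O-])cc1>>C[c:6]1[o:7][c:9](-c2ccc([N+](=O)[O-])cc2)[n:2][n:4]1`. The step drawn here, read from left to right, is a ring closure of an N-acyl nitrile imine to a 1,3,4-oxadiazole.

The reactant is an open chain. At one end stands an acetyl group: C6 bears a methyl group and is double-bonded to O7. C6 is joined by a single bond to N4, which carries a formal negative charge and no hydrogen. N4 is bonded to N2, which carries a formal positive charge, and N2 is triply bonded to C9. C9 bears the aryl group, a benzene ring with a nitro group para to C9. Five atoms make up the working part of the chain: O7, C6, N4, N2 and C9, with O7 and C9 at its two ends.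

One bond has to be made: C9-O7 forms, and this joins the two ends of the chain. No bond has to be broken outright, and three bonds change order. C6-O7 drops to a single bond. N4-C6 rises to a double bond. C9-N2 is drawn as a triple bond in the reactant and as a ring bond in the product.

The product is neutral and holds a new five-membered ring of O7, C6, N4, N2 and C9. O7 now bridges C6 and C9, C6 bears the methyl group, C9 bears the aryl group, and the formal charges on N4 and N2 are gone.

On geometries from B3LYP-D3(BJ)/def2-SVP throughout: electronic energies in the gas phase, with barriers from the reactant at its lowest located minimum. This step's barrier is 7.0 kcal/mol at B3LYP/def2-SVP and 5.8 kcal/mol at B3LYP-D3(BJ)/def2-SVP: it moves by -1.2 kcal/mol. Of its class 49 steps are computed alike: for them that move has a median of -1.2 kcal/mol, and eight of ten lie between -1.3 kcal/mol and -0.9 kcal/mol: this step lies inside that span. What to allow for on a next step of this class computed alike: 0.3 kcal/mol around the barrier at B3LYP/def2-SVP with the class's median added, as in eight of ten or more of these steps. For this step too the sum came within the allowance: 5.8 kcal/mol, 0.0 kcal/mol from its barrier at B3LYP-D3(BJ)/def2-SVP; taken as it is, the barrier at B3LYP/def2-SVP misses that at B3LYP-D3(BJ)/def2-SVP by 1.2 kcal/mol; this step is one of the 49 steps counted.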